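How long is the bond from the acetyl carbon to the pyridinium nitrogen at the transition state, when the alcohol oxygen and the acetate are both at work? Let us put the reaction on the board: `[OH:1][C@H](C)c1ccc(Nc2nc3c(C(N)=O)cc(cc3s2)F)cc1.C[C:8](=O)[n+:5]1ccc(N(C)C)cc1.O=C([O-:9])C>>O=[C:8](C)[O:1][C@@H](c1ccc(cc1)Nc1nc2c(s1)cc(cc2C(=O)N)F)C.O=C([OH:9])C.c1c[n:5]ccc1N(C)C`.

In kind, the step is an acyl transfer from an acyl pyridinium ion to an alcohol, with a carboxylate taking the proton.

We read the partners one at a time. O1 is the hydroxyl oxygen, and it carries H1. Its carbon bears a methyl group, a hydrogen and a benzene ring. Opposite that carbon, the ring bears the nitrogen linking it to the fluorinated benzothiazole with its primary amide. In the second partner, C8 is a carbonyl carbon with a methyl group, and it is bonded to N5, the ring nitrogen with the formal positive charge. The dimethylamino group stands on the ring carbon opposite N5. The third partner is the acetate, with the formal negative charge drawn on O9.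

Comparing the two sides of the drawing, we see that O1-C8 and H1-O9 are new bonds, while C8-N5 and O1-H1 break. How close does O1 stand to C8 in the transition structure? How long is C8-N5 there? And where does H1 stand between O1 and O9?

Two lengths give us a baseline: C8-N5 at 1.45 Å at the start of the path and O1-H1 at 1.00 Å at the path's reactant end. Next to these we set O1-C8 at 2.00 Å and H1-O9 at 1.13 Å and C8-N5 at 1.52 Å and O1-H1 at 1.30 Å at the saddle. On the other side of the board we write O1-C8 at 1.36 Å at the product end and H1-O9 at 0.98 Å at the path's product end.

Wiberg bond orders stem from GFN2-xTB. Around the carbon, we find a bond order of 0.31 for O1-C8 at the saddle point and a bond order of 0.84 for C8-N5. Around the proton, we find a bond order of 0.52 for H1-O9 and a bond order of 0.31 for O1-H1.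

Now we turn to the energies, and we need to say what they are. The energies and geometries come from OrbMol v2, a neural network potential. The potential was trained to match ωB97M-V/def2-TZVPD. A small network taught on like steps at the potential's target DFT level adjusted the electronic energies and left the geometries unchanged. Numbers mean gas-phase electronic energy, counted from the minimum at the start of the path; at the reactant end the molecules lie together as a single complex.

How high is the transition state? The calculation finds a barrier of 13.5 kcal/mol. And where does the step finish? For the step as a whole, it finds a reaction energy that comes to -12.1 kcal/mol between the minima at either end, where the products lie together as one complex. Just one starting conformer and arrangement of the partners was followed. Zero-point energy is not part of the electronic energies, and a hydrogen moves in this step. At the end of this path the pyridine has left the carbon; a shallow tetrahedral adduct on the way is not ruled out at the reference level.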